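`c1([n:5][c:7]([c:4]2c(C#N)c[nH]c2n1)-[c:2]1[cH:6]cc(c[c:1]1[CH3:3])F)OC`
`[cH:12]1[c:10]2[c:14]([n:16]c(nc2ccc1)NCc1ccccc1)-[c:11]1[c:13]([CH3:8])ccc[cH:9]1`

The part that moves is the single bond joining two aromatic rings: C2-C7 in `c1([n:5][c:7]([c:4]2c(C#N)c[nH]c2n1)-[c:2]1[cH:6]cc(c[c:1]1[CH3:3])F)OC` (molecule A) and C11-C14 in `[cH:12]1[c:10]2[c:14]([n:16]c(nc2ccc1)NCc1ccccc1)-[c:11]1[c:13]([CH3:8])ccc[cH:9]1` (molecule B). Each shows a rotation about the bond between two aromatic rings, by way of the flat form. This answer reads the drawings first and takes up the energies afterwards. The energies and structures are those of OrbMol v2 (a neural network potential).

The two drawings share their layout at the moving part. In each, a benzene ring with a methyl group on a carbon ortho to the axis is joined to a carbon of a pyrimidine ring, and that pyrimidine carbon lies between a ring nitrogen and a ring-fusion carbon. The difference lies in what is fused on. Molecule A has a five-membered ring with a hydrogen on its nitrogen and a cyano group on the carbon next to C4. It also has a methoxy group between its pyrimidine nitrogens and a fluorine opposite C2. Molecule B has a fused benzene ring, whose carbon next to C10 bears H12, and a benzylamino group between its pyrimidine nitrogens. Which molecule pays more to reach the top?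

Take molecule A first. Of the four atoms beside the axis of molecule A, C6 bears a hydrogen, C1 bears a methyl group, N5 is bare and C4 belongs to a fused ring. At the top C1 of molecule A faces N5 and C6 faces C4. The label H3 sits on the methyl group at C1. At the outset the angle between the two ring planes of molecule A is about 50°, at the top 0°, at the finish about 50°. At the top, where C1 of molecule A meets N5, H3···N5 is down to 2.48 Å.

Molecule B has the same kinds of neighbours, with H8 on the methyl group at C13 and H9 on C9. Of the four atoms beside the axis of molecule B, C9 bears a hydrogen, C13 bears a methyl group, N16 is bare and C10 belongs to a fused ring. At the top C13 of molecule B faces N16 and C9 faces C10. The twist of one ring against the other of molecule B moves from about 65° through 10° at the top to about 65°. At the top the dihedral angle C13-C11-C14-C10 of molecule B comes to 168°. At the top, where C13 of molecule B meets N16, H8···N16 is down to 2.42 Å. On the edge where C9 of molecule B faces C10, the closest contact at the top is H9···H12 at 1.61 Å. At the outset C11-C14 of molecule B is 1.49 Å, at the top 1.51 Å, at the finish 1.49 Å. At the outset the angle C11-C14-N16 of molecule B is 117°, at the top 113°, at the finish 117°.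

Now for the energies. The scale is gas-phase electronic energy, from the starting form. The calculation finds a barrier of 7.4 kcal/mol for molecule A and a 14.7 kcal/mol barrier for molecule B. A single starting conformer stands behind each barrier. Start and end are drawn alike in each molecule. The end minus the start of molecule A is 0.0 kcal/mol, too little to call one the lower. End minus start of molecule B is 0.0 kcal/mol, too little to call one the lower. A single saddle point was computed for each molecule, and more may exist. A word is due on the method behind these values. The potential was fitted to ωB97M-V with def2-TZVPD.

The comparison can now be stated. From molecule A to molecule B the barrier goes up by 7.3 kcal/mol. The drawings set a five-membered ring against a six-membered ring on the C4 and C10 edges, and the methoxy, cyano, fluorine and benzylamino groups also differ between them. These are different molecules, so a gap in barrier need not come from the axis alone.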